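`[CH2:2]=[N+:1]=[N-:9].CS(=O)(=O)[C:6]#[N:8]>>CS(=O)(=O)[C:6]1=[N:8][N:9]=[N:1][CH2:2]1`

`CC(=O)[CH:2]=[N+:1]=[N-:9].CS(=O)(=O)[C:6]#[N:8]>>CC(=O)[C@H:2]1[N:1]=[N:9][N:8]=[C:6]1S(C)(=O)=O`

The two reactions shown share their class: either one, taken from left to right as drawn, is a 1,3-dipolar cycloaddition of a diazo compound to a cyano group.

The hydrogen member and the acetyl member have one and the same cyano compound on their left-hand side: C6 carries a methylsulfonyl group and is triply bonded to N8. Beside it stands a diazo compound, the chain C2, N1, N9, with double bonds C2-N1 and N1-N9, a positive formal charge on N1 and a negative one on N9. The right-hand side of each reaction is a single molecule, a five-membered ring running C2, N1, N9, N8, C6. Two bonds are new there, C2-C6 and N9-N8, and they close the ring. No bond between labelled atoms is gone: C2-N1 drops to a single bond, C6-N8 is a double bond on the right-hand side, and the formal charges on N1 and N9 have vanished. The one group that is changed stands on C2. In the hydrogen member it is a hydrogen atom, giving two hydrogens on C2; in the acetyl member it is the acetyl group, beside one hydrogen. On both sides of the acetyl member this group is bonded directly to C2, an atom whose bonds change, and on the right-hand side that atom is a ring carbon bonded to C6 and N1.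

One definition serves both members: right-hand side less left-hand side, taken between the separate, relaxed molecules of the two sides; two reaction energies within 1.0 kcal/mol of each other are too close to call; otherwise the more negative one is named as the lower; the four numbers rest on the structures optimised at B3LYP-D3(BJ)/def2-SVP, on which the harmonic frequencies are computed at the same level; the level B3LYP-D3(BJ)/def2-SVP and the gas phase are common to the four reaction energies; each free energy is that of ideal gases at 1 atm and 298.15 K; two molecules end as one in both reactions: translation and rotation are given up for vibration, a loss of entropy that the free energy counts and the electronic energy does not.

In electronic energy the reaction energy of the hydrogen member is -23.2 kcal/mol and that of the acetyl member -14.4 kcal/mol; the two differ by 8.8 kcal/mol, with the hydrogen member the lower.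

The reaction energies in free energy are -6.9 kcal/mol (the hydrogen member) and 2.9 kcal/mol (the acetyl member): the hydrogen member is lower in reaction energy by 9.8 kcal/mol.

Subtracting the hydrogen member's reaction energy from the acetyl member's gives the energy of a formal exchange: the acetyl member's reaction forwards, the hydrogen member's backwards.

As the kind of energy changes, the hydrogen member's reaction energy shifts by +16.3 kcal/mol, the acetyl member's by +17.3 kcal/mol; the difference was +8.8 kcal/mol and becomes +9.8 kcal/mol: a change of 1.0 kcal/mol.

The count for this class covers 50 pairs built from 40 reactions: this change of the kind of energy shifts a reaction energy by 17.0 kcal/mol and the difference within a pair by 0.5 kcal/mol, median sizes; in eight pairs out of ten the difference changes by at most 1.3 kcal/mol; ranking is possible in electronic energy for 41 pairs: in free energy the ranking comes out the same in 31, opposite in none, too close to call in 10; this pair was itself counted for the class.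

If a pair is a new one of this class, the difference in free energy can be put equal to the one in electronic energy, a rule that is off by 1.3 kcal/mol or less eight times out of ten; of the 41 ranked pairs the ranking survives in 31; a difference changes by 0.5 kcal/mol in the median, a reaction energy on its own shifts by 17.0 kcal/mol: at least twice as much; agreement between the two settings is counted; the accuracy of the harmonic treatment is a separate matter.

Carried over unchanged, this pair's difference would be off by 1.0 kcal/mol, within the 1.3 kcal/mol allowed; in electronic energy as in free energy, the lower reaction energy belongs to the hydrogen member.

How often such an estimate holds was counted on some computed cases of the class; for further cases it may hold less often.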